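On seeing `N#Cc1ccc([C@H:4]2[CH:2]=[CH:8][CH2:1][S@:3](=O)[O:9]2)cc1>>N#Cc1ccc(/[CH:4]=[CH:2]/[CH:8]=[CH2:1])cc1.O=[S:3]=[O:9]`, the forecaster thought of six electrons shifting around the ring. As drawn, from left to right, this step is a retro-hetero-Diels-Alder loss of sulfur dioxide from a sultine to a diene. The ring as drawn holds six atoms: C1, S3, O9, C4, C2 and C8, with a double bond between C2 and C8. C1 is a methylene end bonded to sulfur, and C4 carries the aryl ring with its para cyano group. S3 also bears one further oxygen outside the ring. C1-S3 and C4-O9 break, so sulfur dioxide leaves and an open chain remains on the aryl ring. In the drawn product C1-C8 rises to a double bond, C2-C4 rises to a double bond and C8-C2 drops to a single bond, while O9-S3 gains double-bond character.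

The forecaster reasoned that C1-S3 was long and weak from the start and would stretch easily. It reasoned that this bond would have to go far before it counted as broken. C4-O9 was expected to be shorter and stronger. The aryl ring should take up cationic or radical character at C4 as this bond stretched, and the leaving oxygen should take up negative character. The forecaster judged that the cyano group would slightly disfavor positive charge, but that benzylic stabilization would outweigh this effect. At the saddle point the carbon-sulfur bond should therefore be the longer of the two in absolute terms. The forecaster reasoned that this loss of sulfur dioxide would need only moderate heating, and it concluded that the barrier should be pitched to match. The forecaster assumed a step close to thermoneutral in electronic energy, so the transition state should lie roughly midway along the path.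

How far do the two bonds stretch? The calculation starts from a ring with a C1-S3 distance of 1.85 Å at the reactant end of the path and a C4-O9 distance of 1.43 Å. The optimised transition state has a C1-S3 distance of 2.19 Å at the transition state. The forecast of 2.40 Å for C1-S3 is 0.21 Å longer than the calculated value. The other breaking bond comes out with a C4-O9 distance of 1.96 Å. The forecast of 2.10 Å for C4-O9 is 0.14 Å longer than the calculated value and counts as a hit. The motion across the saddle appears as a single imaginary frequency of 350i cm-1. In this motion, C1-S3 makes up 30% of the stretching of the two breaking bonds in the imaginary mode, and C4-O9 makes up 70% of the stretching of the two breaking bonds in the imaginary mode.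

Next comes the electronic picture of the same structure. Bond orders are Wiberg bond orders in the IAO basis and charges are IAO charges, at B3LYP-D3(BJ)/def2-SVP. The two breaking bonds stand at a C1-S3 bond order of 0.50 at the transition state and a C4-O9 bond order of 0.40. Along the carbon chain the calculation has a C1-C8 bond order of 1.32, a C2-C4 bond order of 1.30 and a C8-C2 bond order of 1.53. The unit that leaves shows an O9-S3 bond order of 1.08.

How far has each breaking bond come along the path? C1-S3 has made 44% of its change in bond order, and C4-O9 has made 58% of its change in bond order. The two breaking bonds have made 51% of their change in bond order on average. The two bonds have a synchronicity of 0.86 at the transition state. The blind forecast that the transition state would be central holds: this is a central transition state.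

The energies remain. Throughout, unless something else is named, an energy here is an electronic energy at ωB97M-V/def2-TZVP on geometries from B3LYP-D3(BJ)/def2-SVP in the gas phase, and a barrier is counted from the minimum at the reactant end of the path. The two ends of the step are separated by a reaction energy in electronic energy between the minima at the two ends of the path at ωB97M-V/def2-TZVP//B3LYP-D3(BJ)/def2-SVP in the gas phase that comes to 4.1 kcal/mol. How high is the path between them? The calculation arrives at a 21.8 kcal/mol barrier in electronic energy above the minimum at the reactant end of the path at ωB97M-V/def2-TZVP//B3LYP-D3(BJ)/def2-SVP in the gas phase. The blind forecast of 28.0 kcal/mol for the barrier in electronic energy above the minimum at the reactant end of the path at ωB97M-V/def2-TZVP//B3LYP-D3(BJ)/def2-SVP in the gas phase lies 6.2 kcal/mol over the calculated value.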